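`CCO[C@H:8]1[C:5](=O)[CH:6]=[C:4]1Cl`

The ethoxy group and the chlorine stand on neighbouring carbons of the drawn reaction, C8 and C4: `CCO[C@H:8]1[C:5](=O)[CH:6]=[C:4]1Cl>>CCO/[CH:8]=[C:4](\Cl)[CH:6]=[C:5]=O`.

The step drawn here, read from left to right, is an electrocyclic ring opening of a cyclobutenone to a vinylketene.

What is the reactant? It is a four-membered ring of carbons. C8 carries the ethoxy group and one hydrogen, C5 is the carbonyl carbon, and C6, with one hydrogen, is double-bonded to C4, which carries the chlorine.

Which bond breaks? C5-C8 breaks, the ring bond between the carbonyl carbon and the ethoxy-bearing carbon. No bond forms.

Which other bonds change? C4-C8 rises to a double bond. C6-C4 drops to a single bond. C5-C6 rises to a double bond.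

What is the product? It is an open chain, in which C5 is double-bonded to both C6 and its oxygen. The stereocentre drawn at C8 is gone.

A barrier is counted from the reactant at its lowest located minimum; barriers are told in electronic energy, at B3LYP-D3(BJ)/def2-SVP; every structure stays as optimised in the gas phase; a solvent model changes the energy alone. This step's barrier stands at 19.6 kcal/mol in the gas phase and at 20.0 kcal/mol in a conductor-like polarizable continuum model of toluene; that makes a shift of +0.4 kcal/mol. Across the 919 steps counted in this class, the barrier shifts by a median of +0.8 kcal/mol, in eight of ten steps by +0.3 kcal/mol to +1.1 kcal/mol; this step is one of the counted; it lies within that span. When a further step of the class is taken up, add 0.8 kcal/mol to the value in the gas phase, and the result estimates that step's barrier in the conductor-like model of toluene; that estimate has a margin of 0.5 kcal/mol (so far does the span reach from its median); the margin takes up the spread of the shift: how near a continuum model comes to a real solvent is another matter; at 0.5 kcal/mol the margin is over half of the median's 0.8 kcal/mol: the rule says which way the barrier shifts rather than how far. Taking this step as the case, 19.6 kcal/mol plus 0.8 kcal/mol is 20.4 kcal/mol; the calculation in the conductor-like model of toluene gives 20.0 kcal/mol; the gap, 0.4 kcal/mol, lies inside the margin; the barrier in the gas phase, left as it is, lies just as far from the value computed in the conductor-like model of toluene, 0.4 kcal/mol.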